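The bonds to make and to break, named by atom label, start from the reaction as drawn: `O=[C:7]=[CH:4]Br.C[CH:2]=[O:5]>>C[C@H:2]1[C@@H:4](Br)[C:7](=O)[O:5]1`. The step drawn here, read from left to right, is a [2+2] cycloaddition of a ketene with a carbonyl compound to a beta-lactone. On the left stand two molecules. `O=[C:7]=[CH:4]Br` is bromoketene, with its bromine and one hydrogen on C4, and C7 is the central ketene carbon, bearing its oxygen. `C[CH:2]=[O:5]` is acetaldehyde, with its methyl group and one hydrogen on C2, and O5 is the carbonyl oxygen. C4-C2 forms, and C7-O5 forms; both are new on the product side. C4-C7 drops to a single bond. C2-O5 also drops to a single bond. No atom leaves its partner. On the right stands one molecule, `C[C@@H:2]1[O:5][C:7](=O)[C@@H:4]1Br`, a four-membered ring of three carbons and one oxygen. C2 and C4 are both drawn as stereocentres, and C7 is the lactone carbonyl carbon.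

Both levels are run on one set of geometries, from B3LYP-D3(BJ)/def2-SVP; reaction energies are differences between the separate, relaxed molecules of the two sides; the comparison is of electronic energies in the gas phase. The reaction energy of this step is -31.1 kcal/mol at B3LYP/def2-SVP, -36.1 kcal/mol at B3LYP-D3(BJ)/def2-SVP, a shift of -5.0 kcal/mol. Within the class, over 383 counted steps, the median shift is -5.6 kcal/mol, with eight of ten between -7.2 kcal/mol and -4.3 kcal/mol; this step is among those counted and lies inside that span. Given a further step of the class, the reaction energy at B3LYP-D3(BJ)/def2-SVP is estimated as the one at B3LYP/def2-SVP less 5.6 kcal/mol, usually to within 1.6 kcal/mol, as far as that span reaches from the median; the margin tells how well the one level can stand in for the other in this class, not how accurate either is. Applied to this step, the rule turns -31.1 kcal/mol into -36.7 kcal/mol (less 5.6 kcal/mol), where B3LYP-D3(BJ)/def2-SVP gives -36.1 kcal/mol; 0.6 kcal/mol apart, inside the margin.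

How often such an estimate holds was counted on some computed cases of the class; for further cases it may hold less often.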